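`C[C:5]#[N+:9][CH2-:4].C[C:8]#[C:7]c1ccccc1>>C[C:5]1=[N:9][CH2:4][C:8](C)=[C:7]1c1ccccc1`

`C[C:5]#[N+:9][CH2-:4].CC[C:7]#[C:8]C>>CC[C:7]1=[C:8](C)[CH2:4][N:9]=[C:5]1C`

The two reactions shown share their class: either one, taken from left to right as drawn, is a 1,3-dipolar cycloaddition of a nitrile ylide to an alkyne.

In the phenyl member and the ethyl member alike, the left-hand side holds the same nitrile ylide, `[CH2-:4][N+:9]#[C:5]C`: C5 carries a methyl group and is triply bonded to N9, which bears the positive charge, and C4 is a methylene end with the negative charge. The second molecule on that side is an alkyne, with C7 and C8 as its triply bonded carbons and a methyl group on C8. Each right-hand side is one neutral molecule with a five-membered ring. Its ring atoms run C5, N9, C4, C8, C7. C5-C7 and C4-C8 are the new bonds. No link between two atoms is gone outright: C7-C8 is a triple bond on the left-hand side and a double bond on the right-hand side, and the carbon-nitrogen triple bond of the ylide stands as a double bond in the ring. The formal charges on N9 and C4 are absent from the right-hand side. The one changed group is the substituent on C7: phenyl in the phenyl member, ethyl in the ethyl member. On both sides it sits directly on C7, an atom whose bonds change: an alkyne carbon on the left-hand side, a ring carbon bonded to C5 and C8 on the right-hand side.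

Lower means further towards the negative; at 1.0 kcal/mol or less apart, two reaction energies are too close to call; only the level changes; the reaction energies stay electronic and in the gas phase; the four numbers rest on the structures optimised at B3LYP-D3(BJ)/def2-SVP; a reaction energy is, for both members, the difference between the separate, relaxed molecules of the two sides, left-hand side subtracted from right-hand side.

The phenyl member's reaction energy at B3LYP/def2-SVP amounts to -80.6 kcal/mol, the ethyl member's to -82.6 kcal/mol; the difference comes to 2.0 kcal/mol, and the lower value belongs to the ethyl member.

For the reaction energy at B3LYP-D3(BJ)/def2-SVP the calculation returns -89.8 kcal/mol for the phenyl member and -90.8 kcal/mol for the ethyl member; with a difference of 1.0 kcal/mol no lower member is named.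

The difference, the ethyl member's reaction energy less the phenyl member's, is what a formal exchange would cost or give: the ethyl member's reaction forwards together with the phenyl member's backwards.

Between B3LYP/def2-SVP and B3LYP-D3(BJ)/def2-SVP the shifts in reaction energy are -9.2 kcal/mol for the phenyl member, -8.2 kcal/mol for the ethyl member; the difference reads -2.0 kcal/mol at B3LYP/def2-SVP and -1.0 kcal/mol at B3LYP-D3(BJ)/def2-SVP and so changes by 1.0 kcal/mol.

From 305 reactions of this class 330 pairs were formed and counted: by size, reaction energies shift by 7.0 kcal/mol in the median and differences change by 0.7 kcal/mol; eight in ten differences change by no more than 1.4 kcal/mol; 218 pairs can be ranked at B3LYP/def2-SVP, and at B3LYP-D3(BJ)/def2-SVP the ranking is unchanged in 161, reversed in 1 and lost, as too close, in 56; this pair is one of the pairs counted for the class.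

Looking ahead to the next pair of this class, carry the difference at B3LYP/def2-SVP over unchanged; eight times out of ten the difference at B3LYP-D3(BJ)/def2-SVP lies within 1.4 kcal/mol of that; the ranking is kept in 161 of 218 ranked pairs; for a single reaction energy the median shift is 7.0 kcal/mol: at least twice a difference's 0.7 kcal/mol; whether either level is right in itself, these counts do not say.

Held against that rule, this pair's difference changes by 1.0 kcal/mol, within the rule's 1.4 kcal/mol; the ethyl member lies lower at B3LYP/def2-SVP, while at B3LYP-D3(BJ)/def2-SVP no lower member can be named.

How often such an estimate holds was counted on some computed cases of the class; for further cases it may hold less often.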